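Student: In the reaction `C[C:7]#[CH:3].[H]/N=N\[CH:4](C)[NH2:2]>>C[CH:7]=[CH2:3].[H]/N=N\[C:4](C)=[N:2]\[H]`, how do two hydrogens get from one molecule to the other, and where along the way is the top of the hill?

Tutor: Start with the ring of atoms in which the bonds change. Go round it by label: C4, H4, C7, C3, H2, N2, and back to C4. That is a ring of six reacting atoms at the transition state. C4 and N2 are neighbours in `[H]/N=N\[CH:4](C)[NH2:2]`, and each carries one of the two hydrogens that move. C7 and C3 are the two carbons of the triple bond in `C[C:7]#[CH:3]`; C7 bears the methyl group and C3 is the terminal carbon.

Now list what has to happen, reading only the drawn structures. C4-H4 breaks and N2-H2 breaks. C7-H4 forms and C3-H2 forms. C4-N2 rises to a double bond, which gives `[H]/N=N\C(C)=N\[H]`. C7-C3 drops to a double bond, which gives `C=CC`. Two bonds break, two bonds form, and two change their order.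

The drawing leaves several things open. Where in the stretch of bond changes does the transition state lie? Do the bonds change in one go or in separate phases? At the top, how do the two transfers of hydrogen compare? And how high is the barrier?

Two conventions are needed for the walk along the path. For the energies, what follows is electronic energy at B3LYP-D3(BJ)/def2-SVP in the gas phase wherever nothing else is named, with each barrier counted from the complex of the two partners. For the bonds, the bond orders are of Wiberg's kind, in the IAO basis.

Begin at the reactant end and look at the two hydrogens, each between the atom that holds it and the carbon it is going to: at 2% of the stretch of the path in which the bonds change the electronic energy at B3LYP-D3(BJ)/def2-SVP in the gas phase is 15.1 kcal/mol above the complex of the two partners, with C7-H4 at 1.85 Å (bond order 0.05), C3-H2 at 1.98 Å (0.04), C4-H4 at 1.10 Å (0.85), N2-H2 at 1.02 Å (0.88).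

Next, look at the same four bonds in the middle of the stretch. Ask of each hydrogen which of its two partners it is bound to there, and how high the energy stands: at 50% of that stretch the energy is 36.4 kcal/mol, with C7-H4 at 1.37 Å (bond order 0.41), C3-H2 at 1.52 Å (0.29), C4-H4 at 1.32 Å (0.49), N2-H2 at 1.16 Å (0.62).

Where is the top? In the calculation, the transition state lies at 51% of the stretch of the path in which the bonds change. Going by the bonds themselves, judged by how far the bond changes have come, the transition state is central.

As to the course of the changes, along the path the bonds change in one stage.

Now compare the bonds at the top. Take H4, which moves between two carbons: C4-H4 and C7-H4 are about equally far along at the transition state. Then take H2, which moves from nitrogen to carbon: at the transition state, N2-H2 and C3-H2 are about equally far along. Set the two breaking bonds side by side: C4-H4 is further along than N2-H2 at the transition state.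

That leaves the height. The path just followed has a barrier in electronic energy above the complex of the two partners at B3LYP-D3(BJ)/def2-SVP in the gas phase that comes to 36.6 kcal/mol. A second calculation of the energy on the same geometries yields a barrier in electronic energy above the complex of the two partners at ωB97M-V/def2-TZVP//B3LYP-D3(BJ)/def2-SVP in the gas phase that comes to 45.7 kcal/mol.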